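Where between the open chain and the ring does the transition state of this step lie: `Fc1ccccc1/[CH:1]=[CH:9]/[CH:6]=[CH:8]\[CH:7]=[CH:4]/[CH:2]=[CH2:3]>>Fc1ccccc1[C@@H:1]1[CH2:3]\[CH:2]=[CH:4]/[CH:7]=[CH:8]\[CH:6]=[CH:9]/1`? Read from the drawn structures, C1 carries a fluorophenyl group and C3 is a methylene end, and these two atoms stand at opposite ends of the chain. C3-C1 is the new bond. The drawn product holds an eight-membered ring. Inside the chain, C3-C2, C4-C7, C8-C6 and C9-C1 drop to single bonds, while C2-C4, C7-C8 and C6-C9 rise to double bonds. Several questions stay open. How long is the new bond at the saddle point, what becomes of the chain bonds there, does charge shift at either end, and how high is the step?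

As drawn, from left to right, this step is an 8 pi electrocyclic ring closure of an octatetraene. The barrier is counted from the lowest conformer of the tetraene; the reactant end of the computed path is a coiled form of the chain that lies above that conformer, so a height counted from that end is smaller and is not the barrier of the reaction.

The optimised structure has C3-C1 at 2.26 Å at the transition state, against C3-C1 at 1.55 Å at the product end of the path. The charges are IAO charges and the bond orders are of Wiberg's kind, in the IAO basis, at B3LYP-D3(BJ)/def2-SVP. In these terms, the calculation has C3-C1 with a bond order of 0.33 at the transition state, and C3-C1 has covered 30% of the way to its product bond order. The saddle point is early.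

What of the chain bonds? Of those drawn double in the reactant, the two that adjoin the reacting ends appear as C3-C2 with a bond order of 1.49 at the transition state and C9-C1 with a bond order of 1.40. The neighbouring bonds drawn single in the reactant appear as C2-C4 with a bond order of 1.38 and C6-C9 with a bond order of 1.42.

Does either end take on charge as the two atoms approach? At the methylene end the calculation has a charge of -0.26 e on C3 at the reactant end of the path and a charge of -0.24 e on C3 at the transition state. At the substituted end it shows a charge of -0.11 e on C1 at the reactant end of the path and a charge of -0.11 e on C1 at the transition state.

How high, then, is the step? Here the level is ωB97M-V/def2-TZVP//B3LYP-D3(BJ)/def2-SVP in the gas phase, energies are told in electronic energy and a barrier is measured from the reactant at its lowest located minimum, save where something else is named. The climb comes out as a barrier of 15.9 kcal/mol at ωB97M-V/def2-TZVP//B3LYP-D3(BJ)/def2-SVP in the gas phase, in electronic energy, above the reactant at its lowest located minimum. The step ends with a -11.5 kcal/mol reaction energy at ωB97M-V/def2-TZVP//B3LYP-D3(BJ)/def2-SVP in the gas phase, in electronic energy, between the reactant and the product, each at its lowest located minimum.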